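`COc1ccccc1[S@@:2](=O)[O:7][CH2:6][CH:1]=[CH2:3]>>COc1ccccc1[S@:2](=O)([CH2:3][CH:1]=[CH2:6])=[O:7]`

`COc1cccc([S@@:2](=O)[O:7][CH2:6][CH:1]=[CH2:3])c1>>COc1cccc([S@:2](=O)([CH2:3][CH:1]=[CH2:6])=[O:7])c1`

As drawn, from left to right, either reaction is a [2,3] rearrangement of an allyl sulfinate to an allyl sulfone.

Both reactions start from the same sulfinate framework: S2 carries a benzene ring, a doubly bonded oxygen and O7, which links it to an allyl chain. From O7 the chain runs to the methylene carbon C6, then to C1, and ends at the terminal carbon C3, with a double bond between C1 and C3. The bond changes are the same in the 2-methoxyphenyl member and the 3-methoxyphenyl member. The C3-S2 bond forms and the C6-O7 bond breaks. C3-C1 drops to a single bond, C1-C6 rises to a double bond, and O7-S2 rises to a double bond. The reacting atoms S2, O7, C6, C1 and C3 form a ring of five atoms at the transition state. The one change between the members is the position of the methoxy group on the benzene ring. This group sits further off from the reacting atoms, on a ring carbon outside the bonds that change. In the 2-methoxyphenyl member, that carbon is directly adjacent to the ring carbon bonded to S2; in the 3-methoxyphenyl member, one ring carbon stands between the two. Each product is a sulfone: S2 carries two doubly bonded oxygens, the benzene ring and the allyl chain, now bound through C3, with its double bond between C1 and C6.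

For either member a barrier is the height above the reactant at its lowest located minimum; both kinds of energy are asked on one set of geometries, optimised at B3LYP-D3(BJ)/def2-SVP, with the harmonic frequencies from there; the numbers compared are barriers at B3LYP-D3(BJ)/def2-SVP in the gas phase; gaps of 1.0 kcal/mol or less are left uncalled; 298.15 K and 1 atm, ideal gas, are the conditions of the free energies. In electronic energy the barrier is 34.9 kcal/mol for the 2-methoxyphenyl member and 33.6 kcal/mol for the 3-methoxyphenyl member, a gap of 1.3 kcal/mol with the 3-methoxyphenyl member as the lower. For the 2-methoxyphenyl member the barrier in free energy is 35.7 kcal/mol, for the 3-methoxyphenyl member it is 34.4 kcal/mol; the 3-methoxyphenyl member's is the lower by 1.3 kcal/mol. Between electronic energy and free energy the two barriers move by +0.8 kcal/mol (the 2-methoxyphenyl member) and +0.8 kcal/mol (the 3-methoxyphenyl member); the gap, the 3-methoxyphenyl member's barrier less the 2-methoxyphenyl member's, stays at -1.3 kcal/mol: no move, to the tenth. Taking the counted pairs of the class together, 97 pairs of 65 reactions, barriers move by 0.5 kcal/mol in the median, gaps by 0.7 kcal/mol, each taken without its sign; in eight of ten pairs the gap moves by 1.4 kcal/mol at most; 66 of the pairs have a gap that is called in electronic energy: in free energy the order is kept in 44 of these, turned round in none and too close to call in 22; this pair is one of those counted. For a further pair of this class, carry the gap over from electronic energy to free energy unchanged and allow 1.4 kcal/mol, which covers eight cases of ten; against a gap's 0.7 kcal/mol, a barrier's own median move is 0.5 kcal/mol: no more; the 1.4 kcal/mol comes from the spread of the gaps' moves and holds nothing of the error of the harmonic treatment. This pair's own move of the gap, 0.0 kcal/mol, lies within the 1.4 kcal/mol of eight in ten; the pair's order holds: the 3-methoxyphenyl member has the lower barrier in electronic energy and in free energy.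

How often such an estimate holds was counted on some computed cases of the class; for further cases it may hold less often.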